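How high is the barrier of this step, and what does that single number mean?

Begin with the drawing: `CC(=O)N(C)[C@@H:6](C)[C:7](=O)[N:2]=[N+:5]=[N-:1]>>CC(=O)N(C)[C@@H:6](C)[N:2]=[C:7]=O.[N:5]#[N:1]`. On the left, C7 is a carbonyl carbon that carries the azide chain N2, N5, N1. Its neighbour C6 bears a hydrogen, a methyl group and an amide nitrogen, and that nitrogen carries a methyl group and an acetyl group. On the right, N2 sits on C6, and N5 and N1 have left as dinitrogen. So C6-N2 forms, C6-C7 breaks, N2-N5 breaks, and C7-N2 rises to a double bond.

The step drawn here, read from left to right, is a Curtius rearrangement.

The forecaster reasoned that the cost of stretching N2-N5 and bending the azide should set the barrier. The forecaster thought the amide nitrogen on C6 should trim the barrier of a plain alkyl case. The forecaster argued that the dinitrogen triple bond and the strong cumulated carbon-nitrogen double bond should more than repay the lost carbon-carbon bond.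

Now the height of the climb. Energies are given in electronic energy at ωB97M-V/def2-TZVP//B3LYP-D3(BJ)/def2-SVP in the gas phase, unless something else is named, and a barrier is counted from the reactant at its lowest located minimum. The calculation arrives at a barrier in electronic energy above the reactant at its lowest located minimum at ωB97M-V/def2-TZVP//B3LYP-D3(BJ)/def2-SVP in the gas phase that comes to 27.5 kcal/mol. The blind forecast of 26.0 kcal/mol for the barrier in electronic energy above the reactant at its lowest located minimum at ωB97M-V/def2-TZVP//B3LYP-D3(BJ)/def2-SVP in the gas phase lies 1.5 kcal/mol under the calculated value and counts as a hit.

Next, the starting point. One molecule stands on the left, so there are no two partners to separate. The path, however, begins at a minimum of its own, at the reactant end. For that start the calculation has a barrier in electronic energy above the minimum at the reactant end of the path at ωB97M-V/def2-TZVP//B3LYP-D3(BJ)/def2-SVP in the gas phase that comes to 26.8 kcal/mol.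

Now keep the geometries and change the level. With the saddle point and the minima on both sides kept as optimised at B3LYP-D3(BJ)/def2-SVP, the barrier in electronic energy above the reactant at its lowest located minimum in the gas phase comes to 33.1 kcal/mol at B3LYP-D3(BJ)/def2-SVP, 28.7 kcal/mol at M06-2X/6-311+G(d,p), 30.2 kcal/mol at M06-2X/def2-TZVP, 31.9 kcal/mol at ωB97X-D/def2-TZVP and 27.5 kcal/mol at ωB97M-V/def2-TZVP. Each alternative can be held against the level that made the geometries. In electronic energy in the gas phase, the change from B3LYP-D3(BJ)/def2-SVP to M06-2X/6-311+G(d,p)//B3LYP-D3(BJ)/def2-SVP lowers the barrier, counted from the reactant at its lowest located minimum, by 4.4 kcal/mol. Next, in electronic energy in the gas phase, the change from B3LYP-D3(BJ)/def2-SVP to M06-2X/def2-TZVP//B3LYP-D3(BJ)/def2-SVP lowers the barrier, counted from the reactant at its lowest located minimum, by 2.9 kcal/mol. Then, in electronic energy in the gas phase, the change from B3LYP-D3(BJ)/def2-SVP to ωB97X-D/def2-TZVP//B3LYP-D3(BJ)/def2-SVP lowers the barrier, counted from the reactant at its lowest located minimum, by 1.2 kcal/mol.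

The medium comes last among the variations. Going from the gas phase to a conductor-like polarizable continuum model of acetonitrile at B3LYP-D3(BJ)/def2-SVP, in electronic energy, moves the barrier, counted from the reactant at its lowest located minimum, by 0.2 kcal/mol, which counts as about the same, and going from the gas phase to the SMD (solvation model based on density) continuum model of acetonitrile at B3LYP-D3(BJ)/def2-SVP, in electronic energy, moves the barrier, counted from the reactant at its lowest located minimum, by 0.9 kcal/mol, which counts as about the same. For the other solvent, going from the gas phase to a conductor-like polarizable continuum model of toluene at B3LYP-D3(BJ)/def2-SVP, in electronic energy, moves the barrier, counted from the reactant at its lowest located minimum, by 0.1 kcal/mol, which counts as about the same, and going from the gas phase to the SMD (solvation model based on density) continuum model of toluene at B3LYP-D3(BJ)/def2-SVP, in electronic energy, moves the barrier, counted from the reactant at its lowest located minimum, by 0.7 kcal/mol, which counts as about the same.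

That leaves the question of where the step leads. The path closes on a -58.2 kcal/mol reaction energy in electronic energy between the minima at the two ends of the path at ωB97M-V/def2-TZVP//B3LYP-D3(BJ)/def2-SVP in the gas phase. The same two ends also carry a -49.6 kcal/mol reaction energy in electronic energy between the minima at the two ends of the path at B3LYP-D3(BJ)/def2-SVP in the gas phase. The two products can also part company. That case comes to a -55.2 kcal/mol reaction energy in electronic energy between the separate, relaxed molecules of the two sides at ωB97M-V/def2-TZVP//B3LYP-D3(BJ)/def2-SVP in the gas phase. The blind forecast of -42.0 kcal/mol for the reaction energy in electronic energy between the separate, relaxed molecules of the two sides at ωB97M-V/def2-TZVP//B3LYP-D3(BJ)/def2-SVP in the gas phase lies 13.2 kcal/mol over the calculated value.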